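`N#Cc1cccc(/[CH:8]=[CH:3]\[CH2:7][O:9][C:4]#[N:2])c1`

Six atoms make up the ring in which the bonds change, N2, C4, O9, C7, C3 and C8, in `N#Cc1cccc(/[CH:8]=[CH:3]\[CH2:7][O:9][C:4]#[N:2])c1>>N#Cc1cccc([C@H:8]([N:2]=[C:4]=[O:9])[CH:3]=[CH2:7])c1`. The reactant is an open-chain cyanate: O9 carries C4, which is triple-bonded to N2, and on its other side O9 is joined to the methylene carbon C7. C7 sits on C3, and C3 is double-bonded to C8, with C7 and the benzene ring drawn cis across that double bond. C8 carries one hydrogen and the benzene ring, and that ring bears a cyano group meta to C8. C3 carries one hydrogen, and C7 carries two. In this step N2-C8 forms and O9-C7 breaks. The other bonds of the ring shift in the same step: C4-O9 rises to a double bond, N2-C4 goes from triple to double, C3-C8 drops to a single bond, and C7-C3 rises to a double bond. The product is an isocyanate: C8 is now a stereocentre, bearing the new isocyanate nitrogen N2, a vinyl group that ends in C7, the benzene ring and its hydrogen.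

We have computed 47 reactions of this reaction's class ourselves and counted them into a card (a summary in numbers, counted over reactions of one class); as drawn, each of them is a [3,3]-sigmatropic rearrangement of an allylic cyanate or thiocyanate to an isocyanate or isothiocyanate; without exception they start from an allyl cyanate. The card's reactions differ from one another in the (Z) group on the end carbon of the allyl part of the cyanate; in all else that is drawn they are alike. The level is ωB97M-V/def2-TZVP//B3LYP-D3(BJ)/def2-SVP in the gas phase, the energies are electronic, and a barrier counts from the minimum at the reactant end of the path. The card's barriers have a median of 18.9 kcal/mol; eight of ten lie between 13.8 kcal/mol and 21.0 kcal/mol. Tried on its own members, each left out in turn, the median of the others misses the calculated barrier by 1.7 kcal/mol on the mean; 70% of these estimates lie within two kcal/mol. For this reaction, left out of the count, the card says 18.9 kcal/mol. Computed, this reaction's barrier comes to 19.2 kcal/mol. The range of eight in ten of the card's barriers has this one inside it. The estimate missed by 0.3 kcal/mol, too low; that is smaller than the card's mean error of 1.7 kcal/mol. At the saddle point, in eight of ten of the card's reactions N2-C8 measures between 2.42 Å and 2.66 Å; the card's estimate is 2.52 Å, the calculated length 2.52 Å; in eight of ten of the card's reactions O9-C7 measures between 2.02 Å and 2.08 Å; the card's estimate is 2.04 Å, the calculated length 2.05 Å.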